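The groups at the reacting atoms can be read off `O=[C:5]=[CH2:9].[H]/N=[C:8](/N(C)O)[OH:4]>>[H]/N=[C:8](/N(C)O)[CH2:9][C:5](=O)[OH:4]`. C5 of ketene carries a terminal oxygen and a double bond to the methylene carbon C9. C8 of the other molecule carries three groups: the hydroxyl oxygen O4, an imine nitrogen bearing one hydrogen, and an amino nitrogen bearing a methyl group and a hydroxyl group. No formal charge appears in any of the three structures. A carbon-carbon bond forms, a carbon-oxygen bond forms, a carbon-oxygen bond breaks and a carbon-carbon double bond becomes a single bond: this step and the other members of its class, steps that start from two molecules, taken from a public data set and computed anew, share this pattern of bonds. In the steps of one class the same bonds change and the same ones share an atom; the members have at most 10 non-hydrogen atoms.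

The reacting atoms are C5 and C9 from ketene, C8 and O4 from the other molecule. C9-C8 forms between the methylene carbon of ketene and the carbon that bears the two nitrogens. C5-O4 forms between the central carbon of ketene and the hydroxyl oxygen. C8-O4 breaks, and O4 takes its hydrogen along to its new carbon partner. C9-C5 drops to a single bond. At the saddle point the reacting atoms form a ring of four atoms. New in the product is a carboxylic acid group, in which C5 bears the terminal oxygen and O4 with its hydrogen. New as well is the methylene link C9 between that group and C8, which now bears carbon in place of oxygen. The product holds every atom of both molecules, and no fragment is lost.

B3LYP-D3(BJ)/def2-SVP for energies, geometries and harmonic frequencies alike, ideal gases at 298.15 K and 1 atm each; in this class two molecules meet at the saddle point, and barriers count from the separated molecules. A free energy of activation holds more than the electronic barrier: the changes in zero-point energy and thermal enthalpy, and the entropy change times minus the temperature. A correction of +12.7 kcal/mol leads from this step's barrier of 50.3 kcal/mol in electronic energy to 63.0 kcal/mol in free energy. By itself the entropy term is +13.0 kcal/mol: two molecules that moved freely are one unit at the saddle point, and that motion is now vibration. The class is counted over 170 steps: their median correction is +12.6 kcal/mol, and four in five of them fall between +9.8 kcal/mol and +14.2 kcal/mol; the step told here lies inside that range. For a further step of the class: its electronic barrier plus 12.6 kcal/mol, margin 2.8 kcal/mol: enough in at least four of five counted steps. This step's own sum, 62.9 kcal/mol, misses the computed 63.0 kcal/mol by 0.1 kcal/mol: inside the margin.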